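Let us begin with what the forecaster could see: the two structures, the bonds that change, the level and the medium, and what was asked. It could see no number from the calculation: no energy, no distance, no charge. We put the same drawing on the board: `COC[N:6]=[N+:7]=[N-:1].C=CC(=O)[CH:3]=[CH2:9]>>C=CC(=O)[C@@H:3]1[N:1]=[N:7][N:6](COC)[CH2:9]1`.

As drawn, from left to right, this step is a 1,3-dipolar cycloaddition of an azide to an alkene.

We also need names for the two molecules. Partner A is `COC[N:6]=[N+:7]=[N-:1]`, which bears N1, N6 and N7, and partner B is `C=CC(=O)[CH:3]=[CH2:9]`, which bears C3 and C9.

Let us read the drawing slowly. N6 carries the methoxymethyl group, N7 is the central nitrogen and N1 is the terminal one. C3 carries the carbonyl group and C9 is the methylene end of the same vinyl group, while the second vinyl group on the ketone stays as drawn. The product has a five-membered ring of C3, N1, N7, N6 and C9. Two bonds form, N6-C9 and N1-C3. C9-C3 drops to a single bond, and so does N6-N7. The path we follow is the s-cis one: the carbonyl group on C3 has its oxygen on the same side of its bond to C3 as the double bond C9-C3.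

What would somebody make of this with nothing but the structures? The forecaster reasoned that partner A would feed its filled orbital into the empty orbital of partner B. It argued that conjugation with the carbonyl group would lower that empty orbital. The s-cis arrangement should keep this conjugation and ease the barrier. The forecaster reasoned that bending the linear azide would still cost energy, and it thought the entropy lost in the complex would add to that cost. The forecaster judged C9 to be the electrophilic end of the alkene, remote from the carbonyl group. It judged N6 to be the nucleophilic end of the azide. The forecaster concluded that N6-C9 would be the shorter forming bond at the transition state and N1-C3 the longer one. The forecaster judged the step to be exergonic, and it pictured the transition state as central.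

Now we turn to the calculation and take the forming bonds one at a time. Start with N6-C9. The optimised structure has an N6-C9 distance of 2.01 Å at the transition state. The forecast of 2.05 Å for N6-C9 proved 0.04 Å too long, which counts as a hit. The same question goes to N1-C3, and the same structure has an N1-C3 distance of 2.31 Å. The forecast of 2.35 Å for N1-C3 proved 0.04 Å too long, which counts as a hit. For scale, we set beside these an N6-C9 distance of 1.47 Å at the product end of the path and an N1-C3 distance of 1.50 Å.

Lengths are one measure of how far the bonds have come, and bond orders are another. Here we fix one convention: the bond orders are of Wiberg's kind, in the IAO basis and the charges are IAO charges, at B3LYP-D3(BJ)/def2-SVP. In the forming bonds we read N6-C9 with a bond order of 0.41 at the transition state and N1-C3 with a bond order of 0.28. Inside the two partners we read N6-N7 with a bond order of 1.41, C9-C3 with a bond order of 1.48 and N7-N1 with a bond order of 2.16. Now we scale the forming bonds to the whole path. N6-C9 stands at 42% of its change in bond order, and N1-C3 stands at 28% of its change in bond order. The two forming bonds have made 35% of their change in bond order on average. The blind forecast that the transition state would be central does not hold: the saddle point is early. As for the course of the step, along the path the bonds change in one stage.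

What about charge passing between the two molecules? Partner A has given up 0.06 e of charge at the transition state, and partner B has taken up 0.06 e of charge at the transition state. Between the frontier orbitals of the two partners, the gap from the HOMO of partner B to the LUMO of partner A at B3LYP-D3(BJ)/def2-SVP, 6.2 eV, is larger than the gap from the HOMO of partner A to the LUMO of partner B at B3LYP-D3(BJ)/def2-SVP, 5.0 eV.

That leaves the energy, and we need its convention on the board. Here it is: what follows is free energy (low modes after Grimme, 1 atm) at ωB97M-V/def2-TZVP on geometries from B3LYP-D3(BJ)/def2-SVP in the gas phase, with each barrier counted from the complex of the two partners, wherever nothing else is named. We start with the price of reshaping the two partners. The electronic distortion energy of partner B at B3LYP-D3(BJ)/def2-SVP in the gas phase, 6.4 kcal/mol, is smaller than that of partner A, 18.1 kcal/mol. Their contact at the saddle point brings an electronic interaction energy of -18.6 kcal/mol between the two distorted partners at the transition state at B3LYP-D3(BJ)/def2-SVP in the gas phase.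

For the step as a whole, the calculation has a reaction energy that comes to -19.4 kcal/mol in free energy (low modes after Grimme, 1 atm) between the minima at the two ends of the path at ωB97M-V/def2-TZVP//B3LYP-D3(BJ)/def2-SVP in the gas phase. One question remains on the board: how high is the climb from the complex? Here one set of structures, the saddle point and the minima on both sides as optimised at B3LYP-D3(BJ)/def2-SVP, gives a barrier in free energy (low modes after Grimme, 1 atm) above the complex of the two partners in the gas phase of 15.6 kcal/mol at B3LYP-D3(BJ)/def2-SVP, 15.1 kcal/mol at B3LYP-D3(BJ)/6-31G(d), 19.4 kcal/mol at ωB97X-D/6-311+G(d,p), 21.1 kcal/mol at ωB97X-D/def2-TZVP and 20.0 kcal/mol at ωB97M-V/def2-TZVP. The blind forecast of 26.0 kcal/mol for the barrier in free energy (low modes after Grimme, 1 atm) above the complex of the two partners at ωB97M-V/def2-TZVP//B3LYP-D3(BJ)/def2-SVP in the gas phase proved 6.0 kcal/mol too high.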